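`CC/[CH:8]=[CH:2]/[CH2:3][B:9](CC)CC`

The question is what putting a chlorine in the place of the ethyl group on C8 does to the barrier when boron moves from C3 to C8. The ethyl member is drawn as `CC/[CH:8]=[CH:2]/[CH2:3][B:9](CC)CC>>CC[C@H:8]([CH:2]=[CH2:3])[B:9](CC)CC`, and the chloro member as `CC[B:9](CC)[CH2:3]/[CH:2]=[CH:8]/Cl>>CC[B:9](CC)[C@H:8](Cl)[CH:2]=[CH2:3]`. In both reactants B9 carries two ethyl groups and is bonded to C3, a methylene end. C3 is joined to C2, and C2 is doubly bonded to C8. The group that varies sits on C8, an atom that gains a bond, and C2 stands next to it. In both members B9-C8 forms and B9-C3 breaks, while C3-C2 rises to a double bond and C2-C8 drops to a single bond.

The forecaster pictured a bridging transition state with negative charge on the allyl fragment. A chlorine on C8 should stabilise that charge through its inductive pull, while an ethyl group should slightly destabilise it. The forecaster reasoned too that the double bond between C2 and C8 would loosen more readily in the chloro reactant as boron approached. The forecaster argued that chlorine alpha to boron in the product could share a lone pair with the vacant boron orbital, which is probably mistaken since the saturated C8 keeps chlorine out of conjugation with boron, and that the ethyl group would offer nothing of the kind. The forecaster concluded that the chloro member would have the lower barrier by a clear margin.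

Energies are given in electronic energy at ωB97M-V/def2-TZVP//B3LYP-D3(BJ)/def2-SVP in the gas phase, unless something else is named, and a barrier is counted from the reactant at its lowest located minimum. The blind forecast that the chloro member would have the lower barrier does not hold: the barrier in electronic energy above the reactant at its lowest located minimum at ωB97M-V/def2-TZVP//B3LYP-D3(BJ)/def2-SVP in the gas phase for the chloro member, 13.2 kcal/mol, is higher than that for the ethyl member, 11.4 kcal/mol. On the size of the gap, the blind forecast of 2.0 kcal/mol for the gap by which the chloro member would lie below the other, both barriers taken in electronic energy above the reactant at its lowest located minimum at ωB97M-V/def2-TZVP//B3LYP-D3(BJ)/def2-SVP in the gas phase, came out 3.8 kcal/mol too large. The barrier in electronic energy above the reactant at its lowest located minimum at ωB97M-V/def2-TZVP//B3LYP-D3(BJ)/def2-SVP in the gas phase of the ethyl member lies 1.8 kcal/mol below that of the chloro member.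

The transition states come next. The bond orders are of Wiberg's kind, in the IAO basis and the charges are IAO charges, at B3LYP-D3(BJ)/def2-SVP. The varied group stands on C8, and the bonds to look at are B9-C8 and then B9-C3. At the transition state of the ethyl member, B9-C8 is further along than B9-C3, and B9-C8 is further along than B9-C3 at the transition state of the chloro member. Along the path, the transition state is central in both members. Set side by side, the two members are about the same in the mean share of their change in bond order that the two forming and breaking bonds have made, the charge on B9, the charge on C3, the charge on C8 and the synchronicity, all at the transition state.

As for where the step ends, the reaction energy in electronic energy between the separate, relaxed molecules of the two sides at ωB97M-V/def2-TZVP//B3LYP-D3(BJ)/def2-SVP in the gas phase for the chloro member, -0.5 kcal/mol, is lower than that for the ethyl member, 3.1 kcal/mol. Finally, the barrier in electronic energy above the reactant at its lowest located minimum at B3LYP-D3(BJ)/def2-SVP in the gas phase for the chloro member, 15.1 kcal/mol, is higher than that for the ethyl member, 13.8 kcal/mol.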